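`CO[C:3]1=[N:9][C@H:4](c2ccccc2)[CH2:5]1`

Start with the bonds to be made and broken: C5-C4 breaks, C5-C3 rises to a double bond, N9-C4 rises to a double bond, and C3-N9 drops to a single bond, all in the same step. That makes one bond broken, none formed, and three bonds that change their order. The starting material, with its reacting atoms labelled, is `CO[C:3]1=[N:9][C@H:4](c2ccccc2)[CH2:5]1`; in plain form it is `COC1=N[C@H](c2ccccc2)C1`. It is a ring of four atoms, three carbons and one nitrogen, with one double bond inside the ring and a phenyl group outside it. Going round, the ring runs C3, N9, C4, C5 and back to C3. C3 is the carbon of the ring double bond, and it carries a methoxy group through its oxygen. C4 stands next to the nitrogen and carries the phenyl group and one hydrogen; it is the one stereocentre in the molecule. C5 is a methylene between C3 and C4, with two hydrogens and no other group. The product is `CO[C:3](/[N:9]=[CH:4]\c1ccccc1)=[CH2:5]`, an open chain. It holds the same atoms as the starting material: nothing comes in and nothing leaves. Its backbone runs from the methylene end C5 through C3 and N9 to C4. The methoxy group stays on C3, which now stands inside the chain. The phenyl group stays on C4, and that carbon keeps its one hydrogen, at the other end of the chain from C5. C5 keeps its two hydrogens. C4 is a stereocentre in the ring and none in the product; the double bond at C4 is drawn with the phenyl group and C3 on the same side. 35 reactions that we have computed ourselves make up a card of this reaction's class: each, as drawn, a four-electron ring opening of a 1-azetine, each with a path that joins its two ends; all of them are computed here along the path that forms the new stereogenic double bond in the (Z) form, start from a 2-methoxy-1-azetine with a group at position 4, a 2-phenyl-1-azetine with a group at position 4, a 4-methyl-1-azetine with a group at position 2 or a 1-azetine with a group at position 3, and have 11 to 15 non-hydrogen atoms in all. At ωB97M-V/def2-TZVP//B3LYP-D3(BJ)/def2-SVP in the gas phase, all energies are electronic; a barrier counts from the minimum at the reactant end of the path. Eight of ten barriers of the card lie between 37.4 kcal/mol and 43.8 kcal/mol; the median is 41.9 kcal/mol. As an estimate for a member left out, the median of the others has a mean absolute error of 1.8 kcal/mol; for 69% of the members it lies within two kcal/mol. This reaction's own estimate, made without it, is 41.8 kcal/mol. The calculation gives a barrier of 42.3 kcal/mol. That lies inside the span of the card's middle eight tenths. The estimate came out 0.5 kcal/mol too low, a miss smaller than the card's mean error of 1.8 kcal/mol. At the saddle point, for C5-C4 the card's middle eight tenths run from 2.15 Å to 2.23 Å, the card's estimate is 2.16 Å, the calculated length 2.23 Å. As judged by how far its bonds have changed, the saddle point is central.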